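Look at this reaction with me: `C(O)(=O)C1CCCC=1C(N(c1[c:9]c(Br)c(c(Br)c1)OCc1ccccc1)C[CH:8]=[CH2:5])=O>>O=C(C1=C(C(O)=O)CCC1)N1c2cc(c(OCc3ccccc3)c(Br)[c:9]2[CH2:5][CH:8]C1)Br`. What sits on the reacting atoms? C9 is a carbon of the aryl ring and carries the radical centre. One of its ring neighbours bears a bromine, and the other bears the amide nitrogen. Further round the ring you find a second bromine and a benzyloxy group. The nitrogen holds the allyl group: a methylene joined to C8, with C8 double-bonded to the terminal methylene C5. Its remaining substituent is a carbonyl on a cyclopentene ring that also bears a carboxylic acid. What happens here is a closure of a six-membered ring by an aryl radical on an allyl group. Which bonds change? The new bond is C5-C9, and C5-C8 becomes single. And where is the radical centre in the product? On C8.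

So how close are C5 and C9 in the transition state? You find C5-C9 of length 2.37 Å in the transition structure, and the product has a C5-C9 length of 1.51 Å at the product end of the path. What about the double bond? Set three pictures side by side: the reactant has a C5-C8 length of 1.32 Å at the path's reactant end, the saddle point has C5-C8 at 1.34 Å in the transition structure, and the product has C5-C8 measuring 1.49 Å at the path's product end.

Now for the energies, and here note that the measure is gas-phase free energy (low modes after Grimme, 1 atm and 298 K), from the minimum at the start of the path. The origin of coordinates and energies is a neural network potential, OrbMol v2. How high is the climb to this transition state? The computation gives a barrier of 2.9 kcal/mol. And where does the step finish? For this ring closure you have a -40.3 kcal/mol reaction energy from one end of the path to the other. The path began from one initial conformer. The potential imitates ωB97M-V in def2-TZVPD.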